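`C[C:7]([CH:1]=[CH2:6])=[CH2:3].C[N:8]=[O:4]>>C[C:7]1=[CH:1][CH2:6][N:8](C)[O:4][CH2:3]1`

`CC(=O)[C:7]([CH:1]=[CH2:6])=[CH2:3].C[N:8]=[O:4]>>CC(=O)[C:7]1=[CH:1][CH2:6][N:8](C)[O:4][CH2:3]1`

Taken from left to right as drawn, the one reaction is a hetero-Diels-Alder reaction of a diene with a heterodienophile and so is the other.

The methyl member and the acetyl member differ at a single position: C7 carries a methyl group in the methyl member and an acetyl group in the acetyl member. The left-hand side of each reaction holds two molecules. One is the diene, a chain of the four carbons C6, C1, C7 and C3 with double bonds C6-C1 and C7-C3. The other is the heterodienophile, with a methyl group on N8 and a double bond N8-O4. The right-hand side holds one molecule, a ring of six atoms running C7, C1, C6, N8, O4, C3. Two bonds are present on the right-hand side and absent on the left-hand side: C6-N8 and C3-O4. C6-C1 drops to a single bond, C7-C3 drops to a single bond, and N8-O4 drops to a single bond, while C1-C7 rises to a double bond. On both sides the changed group is attached to C7, itself an atom whose bonds change. C7 is next to C3, one end of the new C3-O4 bond, and C1 stands between C7 and C6, one end of the new C6-N8 bond.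

Both reaction energies are defined alike: the difference between the separate, relaxed molecules of the two sides, with the left-hand side subtracted; what is compared throughout is the electronic reaction energy in the gas phase; lower means more negative or less positive, and a lower member is named only where the two differ by more than 1.0 kcal/mol; the four numbers rest on the structures optimised at B3LYP-D3(BJ)/def2-SVP.

Taken at M06-2X/def2-TZVP, the reaction energy is -37.3 kcal/mol in the methyl member's case and -42.1 kcal/mol in the acetyl member's; the difference comes to 4.8 kcal/mol, and the lower value belongs to the acetyl member.

At ωB97M-V/def2-TZVP the reaction energy of the methyl member is -35.8 kcal/mol and that of the acetyl member -40.5 kcal/mol: a difference of 4.7 kcal/mol, and the acetyl member lies lower.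

The acetyl member's reaction energy less the methyl member's equals the energy of an exchange on paper, in which the acetyl member's reaction runs forwards and the methyl member's backwards.

The shifts from M06-2X/def2-TZVP to ωB97M-V/def2-TZVP are +1.5 kcal/mol (the methyl member) and +1.6 kcal/mol (the acetyl member); the difference was -4.8 kcal/mol and becomes -4.7 kcal/mol: a change of 0.1 kcal/mol.

For 527 pairs from 530 reactions of the class, signs aside, the median is 0.7 kcal/mol for a reaction energy's shift and 0.2 kcal/mol for a difference's change, and 0.5 kcal/mol bounds the change in eight pairs out of ten; a lower member can be named at M06-2X/def2-TZVP in 373 pairs: at ωB97M-V/def2-TZVP the same member is lower in 354, the other in none, and the call is too close in 19; this pair was itself counted.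

Looking ahead to the next pair of this class, take the difference at ωB97M-V/def2-TZVP to be its value at M06-2X/def2-TZVP: within 0.5 kcal/mol of that value eight times out of ten; in 354 of the 373 ranked pairs the lower member stays the same; one reaction energy alone shifts by 0.7 kcal/mol in the median, at least double the 0.2 kcal/mol of a difference; whether either level is right in itself, these counts do not say.

The rule, applied to this pair, misses by 0.1 kcal/mol, within the 0.5 kcal/mol allowed; and the acetyl member keeps the lower reaction energy from M06-2X/def2-TZVP to ωB97M-V/def2-TZVP.

How often such an estimate holds was counted on some computed cases of the class; for further cases it may hold less often.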